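A diazo group and a ketone carbonyl sit side by side in `O=[C:7]([CH:5]=[N+:6]=[N-:2])[CH2:8]C1OCCO1>>[N:2]#[N:6].O=[C:7]=[CH:5][CH2:8]C1OCCO1`. The left side is one molecule, `[N-:2]=[N+:6]=[CH:5][C:7](=O)[CH2:8]C1OCCO1`. Its carbonyl carbon C7 carries the oxygen and has two carbon neighbours, C5 and C8. C5 is the diazo carbon: it bears one hydrogen and is joined to N6, the middle nitrogen of the diazo group, whose end atom is N2. N6 carries the formal positive charge and N2 the formal negative one. C8 is a methylene carbon, and its other neighbour is a carbon of a five-membered ring of three carbons and two oxygens, with both oxygens bonded to that ring carbon. As drawn, from left to right, this step is a Wolff rearrangement. The right side is two molecules. One is dinitrogen, `[N:2]#[N:6]`, made of N2 and N6, and N6-N2, drawn double on the left, is a triple bond here. The other is the ketene `O=[C:7]=[CH:5][CH2:8]C1OCCO1`. C5-N6 breaks. C8-C7 breaks as well, and C8-C5 is the new bond: C8 passes from C7 to C5. C7-C5, drawn single on the left, rises to a double bond. In the ketene, C7 has two neighbours, the oxygen and C5, and C5 is bonded to C7, C8 and one hydrogen. The geometries come from B3LYP-D3(BJ)/def2-SVP and stay the same at both levels; the comparison is of electronic energies in the gas phase; reaction energies are differences between the separate, relaxed molecules of the two sides. From M06-2X/def2-TZVP to ωB97M-V/def2-TZVP this step's reaction energy goes from -33.8 kcal/mol to -35.3 kcal/mol; that is a shift of -1.5 kcal/mol. Over 110 counted steps of this class, the shift has a median of -1.4 kcal/mol, eight of ten from -1.6 kcal/mol to -1.2 kcal/mol; this step is among those counted and lies inside that span. For a further step in this class, the reaction energy at ωB97M-V/def2-TZVP is estimated as the one at M06-2X/def2-TZVP less 1.4 kcal/mol, with a margin of 0.2 kcal/mol, that span's farthest reach from its median; that margin is on the change of level alone. On this step: -33.8 kcal/mol less 1.4 kcal/mol gives -35.2 kcal/mol; the value computed at ωB97M-V/def2-TZVP is -35.3 kcal/mol, a gap of 0.1 kcal/mol, inside the margin.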